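The task is to follow the step `[CH:5]#[N+:3][NH-:4].N#C[C:1]1=[CH:9]C(=O)C=CC1=O>>N#C[C@@:1]12C(=O)C=CC(=O)[C@@H:9]1[CH:5]=[N:3][NH:4]2` from its reactant end to its product end, and to say where its transition state lies and how its two new bonds are made.

Start with the groups at the reacting atoms. In `[CH:5]#[N+:3][NH-:4]`, C5 is a terminal carbon with one hydrogen, triply bonded to N3, and N3 carries the formal positive charge. N4 is bonded to N3, carries one hydrogen and holds the formal negative charge. In `N#C[C:1]1=[CH:9]C(=O)C=CC1=O`, C1 and C9 are the two carbons of a double bond in a six-membered ring. C1 bears the cyano group and C9 bears a hydrogen. Each of the two is bonded to a ring carbonyl carbon, and the ring holds a second carbon-carbon double bond between those two carbonyl groups.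

Comparing with the product `N#C[C@@:1]12C(=O)C=CC(=O)[C@@H:9]1[CH:5]=[N:3][NH:4]2`, two bonds form, C5-C9 and N4-C1, so a five-membered ring closes through C1, C9, C5, N3 and N4. As drawn, C9-C1 drops to a single bond and C5-N3 drops to a double bond. The cyano group stays on C1, the hydrogen stays on C9, and N4 keeps its hydrogen.

As drawn, from left to right, this step is a 1,3-dipolar cycloaddition of a nitrile imine to an alkene.

Two things are open at this point: the place of the transition state and the sequence of the two new bonds. For the energies ahead, energies are given in electronic energy at B3LYP-D3(BJ)/def2-SVP in the gas phase, unless something else is named, and a barrier is counted from the complex of the two partners. Bond orders are Wiberg bond orders in the IAO basis and charges are IAO charges.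

Where does the transition state lie? The transition state lies at 30% of the stretch of the path in which the bonds change. Judged by how far the bond changes have come at the transition state, 23% on average (under 40% early, over 60% late), the transition state is early; the per cent of the stretch says where it lies on the way, which is another measure.

How high does it stand? The calculation gives a barrier of 4.3 kcal/mol in electronic energy above the complex of the two partners at B3LYP-D3(BJ)/def2-SVP in the gas phase. Beside it stands a barrier of 5.7 kcal/mol in electronic energy above the complex of the two partners at ωB97M-V/def2-TZVP//B3LYP-D3(BJ)/def2-SVP in the gas phase.

Next, look at C5-C9 and N4-C1, the bonds between the two partners. 50% into the stretch of the path in which the bonds change, the electronic energy at B3LYP-D3(BJ)/def2-SVP in the gas phase stands at 1.7 kcal/mol below the complex of the two partners; C5-C9 is 1.87 Å long (bond order 0.64), N4-C1 is 2.34 Å long (0.34).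

Do C5-C9 and N4-C1 change together or one after the other? Along the path N4-C1 lags behind C5-C9. Along the path the bonds change in one stage. Taken bond by bond, C5-C9 reaches half of its change at 42% of the stretch of the path in which the bonds change, and N4-C1 reaches half of its change at 66% of that stretch.

Then C1 and N4 are the atoms to watch, with C9 and C5 beside them. 97% into the stretch of the path in which the bonds change, the electronic energy at B3LYP-D3(BJ)/def2-SVP in the gas phase stands at 35.3 kcal/mol below the complex of the two partners; C5-C9 is 1.53 Å long (bond order 0.95), N4-C1 is 1.66 Å long (0.83).

The point at 97% of that stretch is not the path's end: its energy stands 8.4 kcal/mol above the minimum at the product end of the path. The step as a whole has a reaction energy of -43.7 kcal/mol in electronic energy between the minima at the two ends of the path at B3LYP-D3(BJ)/def2-SVP in the gas phase. On the same geometries the more reliable ωB97M-V/def2-TZVP puts this step's reaction energy about 8 kcal/mol lower than B3LYP-D3(BJ)/def2-SVP does, which would make it about -52 kcal/mol.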